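`Cc1c[n:5]([C@@H:1]2[CH2:3][N:7](S(=O)(=O)c3ccc(O)c(Oc4cc(F)cc(Cl)c4)c3)[CH2:2][CH2:6][CH2:4]2)c(=O)[nH]c1=O`

The rings first: a saturated piperidine ring holds a pyrimidinedione ring on C1 through N5, and its nitrogen, N7, carries a sulfonyl group leading to a benzene ring. That benzene ring bears a hydroxyl group and, through an ether oxygen, a second benzene ring with fluorine and chlorine on it.

`Cc1c[n:5]([C@@H:1]2[CH2:3][N:7](S(=O)(=O)c3ccc(O)c(Oc4cc(F)cc(Cl)c4)c3)[CH2:2][CH2:6][CH2:4]2)c(=O)[nH]c1=O`

You can trace the moving part around the piperidine ring: C1-C3-N7-C2-C6-C4. What does this ring do? What happens here is a piperidine ring leaving its chair. Which chair do you start from? The chair is the one in which N5 on C1 is equatorial. And where does the path stop? The two minima are a chair and a twist-boat. OrbMol v2, a neural network potential, gave the numbers.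

The forecaster, blind to every figure, took the plain carbocyclic chair as its reference, with a climb through a half-chair-like crest to a twist form. It reasoned that the sulfonyl group flattens N7, making torsions around that atom cheaper, and that the missing axial hydrogen on nitrogen removes some eclipsing and transannular strain, so crest and twist form should both sit a little below the carbocyclic values. The substituent on C1 starts equatorial and can turn pseudo-equatorial in the twist form, avoiding a severe flagpole contact, so it judged the penalty small, with perhaps a little extra strain at the crest, where the C3-C1 torsion is eclipsed and the substituent must pass the sulfonyl group. It also wondered whether the sulfonyl oxygens near C3 might make weak contacts with a polarised ring hydrogen or the carbonyl side of the pyrimidinedione, offsetting part of the twist-form strain in the gas phase. The distant aryl ether and phenol, it decided, simply ride along. It then committed to one figure for the barrier and another for the endpoint.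

Now you can set that forecast against the calculation. Barriers start at the starting form and are given as gas-phase electronic energy, save where noted. The climb from the chair costs a barrier of 10.0 kcal/mol in electronic energy. Only one starting conformer was followed. The same crest comes to 10.1 kcal/mol as a free energy barrier after Grimme. For the barrier the guess, 10.0 kcal/mol, equals what was computed.

What about the endpoint? Counted from the start, the final form is 3.4 kcal/mol higher in electronic energy. Counted in free energy, end minus start is 3.7 kcal/mol. On end minus start the forecaster said 4.6 kcal/mol, which is 1.2 kcal/mol too high. The twist-boat sits behind a return barrier of 6.6 kcal/mol in electronic energy. This is the first leg of a ring inversion; the way on to the other chair was not computed.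

How does the ring change along the path? In the chair the total pucker of the ring is 0.56 Å, at the transition state 0.59 Å, in the twist-boat 0.79 Å. And at the nitrogen? The angle sum at N7 goes from about 355° in the chair to 354° at the transition state and to about 350° in the twist-boat. The potential mimics ωB97M-V/def2-TZVPD.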